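What did the forecaster think first on seeing `c1ccccc1CN(C)c1cc(cc([c:2]1[O-:3])Br)Br.[CH3:9][Br:1]>>[c:2]1(c(Br)cc(Br)cc1N(C)Cc1ccccc1)[O:3][CH3:9].[Br-:1]`? It reasoned that the oxygen O3 would attack the methyl carbon C9 from the side opposite Br1, with bromide leaving. You can read the bond changes off the drawing yourself: O3-C9 forms and C9-Br1 breaks. As drawn, the step is a displacement of halide from an alkyl halide by an aryloxide.

How hard should that attack be? The forecaster reasoned that the charge on O3 would spread into the ring and be stabilized by the two bromine substituents. That should make the oxygen a weaker nucleophile than an alkoxide, so the barrier should be clearly higher than for a localized oxygen anion. The forecaster thought the groups beside C2 would restrict the approach of O3 a little. It expected the substrate and the bromomethane to bind to each other first, and it reasoned that this binding would add to the barrier.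

What about the shape of the transition state? The forecaster reasoned that the step should be exothermic, and it expected a transition state somewhat early to central. That would mean a stretched carbon-bromine bond and an oxygen-carbon bond that should be long compared with the product. The forecaster concluded with a figure for the barrier and a length for each of the two bonds.

Now for the calculation. OrbMol v2 (a neural network potential) provided coordinates and energies. The measure is gas-phase electronic energy, from the complex of the two partners, unless said otherwise.

How high is the climb, then? The calculation finds a barrier of 13.8 kcal/mol. The blind forecast of 14.0 kcal/mol for the barrier ended up 0.2 kcal/mol too high. One initial conformer underlies the barrier.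

One note before you look inside the saddle point: charges and Wiberg bond orders were computed with GFN2-xTB. Which way has charge moved? The substrate has given up charge at the transition state, and the bromomethane has taken up charge at the saddle point. And how far have the bonds changed? The saddle point has a bond order of 0.31 for O3-C9 in the transition structure, a bond order of 0.58 for C9-Br1 and a bond order of 1.32 for C2-O3.

Now the lengths, one bond at a time. Take the breaking bond. The reactant side has C9-Br1 at 1.95 Å at the reactant end of the path, and the saddle point has a C9-Br1 length of 2.39 Å at the saddle. The guess of 2.33 Å for C9-Br1 turned out 0.06 Å too short.

And the forming bond? The product side has O3-C9 measuring 1.44 Å at the path's product end, and the saddle point has an O3-C9 distance of 2.02 Å in the transition structure. The guess of 2.02 Å for O3-C9 proved right to the printed digit. The potential approximates ωB97M-V with def2-TZVPD.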